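`C=[C:1](/[CH:8]=[CH:9]\[NH2:6])[CH3:3]`

How high is the barrier of this step, and how much does the number depend on the level of theory?

Let us start with what the drawing shows. C1 carries the methyl group C3 and a methylene end, and it is joined to C8. C8 is double-bonded to C9, and C9 bears the amino nitrogen N6, with H6 as one of its hydrogens. The methyl group and the amino group therefore sit at the two ends of the chain C1, C8, C9. Here is the step as drawn: `C=[C:1](/[CH:8]=[CH:9]\[NH2:6])[CH3:3]>>[CH4:3].[H]/[N:6]=[CH:9]/[CH:8]=[C:1]=C`.

Read across the arrow. C3-H6 forms, N6-H6 breaks and C3-C1 breaks. Methane leaves, and the chain stays behind as `[H]/[N:6]=[CH:9]/[CH:8]=[C:1]=C`. In that chain, N6-C9 rises to a double bond, C8-C9 drops to a single bond and C1-C8 rises to a double bond. At the saddle point the reacting atoms form a ring of six atoms: C1, C3, H6, N6, C9 and C8.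

The saddle point and the minima on both sides were optimised at B3LYP-D3(BJ)/def2-SVP, and each other level here is a single point on those geometries. How high is the barrier at the geometry's own level? What do the two single-point levels give for this same saddle point? And how large is the shift to each of them?

Unless something else is named, an energy here is an electronic energy at B3LYP-D3(BJ)/def2-SVP in the gas phase, and a barrier is counted from the minimum at the reactant end of the path. The calculation arrives at a barrier in electronic energy above the minimum at the reactant end of the path at B3LYP-D3(BJ)/def2-SVP in the gas phase that comes to 77.1 kcal/mol. The first single-point level yields a barrier in electronic energy above the minimum at the reactant end of the path at M06-2X/def2-TZVP//B3LYP-D3(BJ)/def2-SVP in the gas phase that comes to 80.7 kcal/mol. The second single-point level yields a barrier in electronic energy above the minimum at the reactant end of the path at ωB97M-V/def2-TZVP//B3LYP-D3(BJ)/def2-SVP in the gas phase that comes to 80.6 kcal/mol.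

Now the two ends of the path. The geometry's own level gives a reaction energy of 33.5 kcal/mol in electronic energy between the minima at the two ends of the path at B3LYP-D3(BJ)/def2-SVP in the gas phase. The first single-point level gives a reaction energy of 33.3 kcal/mol in electronic energy between the minima at the two ends of the path at M06-2X/def2-TZVP//B3LYP-D3(BJ)/def2-SVP in the gas phase. The second gives a reaction energy of 31.9 kcal/mol in electronic energy between the minima at the two ends of the path at ωB97M-V/def2-TZVP//B3LYP-D3(BJ)/def2-SVP in the gas phase.

That leaves the shifts in the barrier, taken in the same order. In electronic energy in the gas phase, the change from B3LYP-D3(BJ)/def2-SVP to M06-2X/def2-TZVP//B3LYP-D3(BJ)/def2-SVP raises the barrier, counted from the minimum at the reactant end of the path, by 3.6 kcal/mol. For the second single-point level, in electronic energy in the gas phase, the change from B3LYP-D3(BJ)/def2-SVP to ωB97M-V/def2-TZVP//B3LYP-D3(BJ)/def2-SVP raises the barrier, counted from the minimum at the reactant end of the path, by 3.5 kcal/mol.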